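`C[CH:2]([C:9]#N)[C-:8]=[NH2+:5]`

Which bonds between C2, C8 and C9 have to be made and broken in `C[CH:2]([C:9]#N)[C-:8]=[NH2+:5]>>C/[CH:2]=[C:8](/[C:9]#N)[NH2:5]`? A class here gathers steps in which the same bonds change; in this step a carbon-carbon bond forms, a carbon-carbon bond breaks, a carbon-carbon single bond becomes a double bond and a carbon-nitrogen double bond becomes a single bond; its fellow members are steps that start from one molecule, from a public data set, recomputed here. The sorting looks at the changing bonds and at which of them share an atom, at nothing beyond in the molecule; the members hold up to 9 non-hydrogen atoms.

What do you have at the start? One open-chain molecule with no ring in it. C2 carries a methyl group, one hydrogen, C8, and the cyano group through its carbon C9. And C8? It is a carbon with a formal negative charge, bonded to C2 and doubly bonded to N5. N5 bears two hydrogens and a formal positive charge.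

Now the changes, label by label. C8-C9 forms, a new carbon-carbon single bond. C2-C9 breaks. C8-N5 drops to a single bond. C8-C2 rises to a double bond.

What ring is there on the way? At the saddle point C2, C8 and C9 form a three-membered ring, and N5 lies outside it.

What is new in the product, `C/[CH:2]=[C:8](\[NH2:5])[C:9]#N`? It carries no formal charges. C8 now bears the cyano group and an amino group beside its double bond to C2, and C2 bears the methyl group and a hydrogen.

In this class one molecule passes through the saddle point; its barriers here are measured from the minimum at the reactant end of the path, at B3LYP-D3(BJ)/def2-SVP, on that level's own geometries and harmonic frequencies, the gas ideal at 1 atm, 298.15 K. Three terms lead from the electronic barrier to the free energy of activation: zero-point energy, thermal enthalpy, and minus the temperature times the entropy, each as a change. This step's barrier is 31.9 kcal/mol in electronic energy and 30.5 kcal/mol in free energy: a correction of -1.4 kcal/mol. -1.3 kcal/mol is the median correction over 114 of the class's steps, and -2.2 kcal/mol to -0.5 kcal/mol holds four in five of them; the step told here lies inside that range. With only the electronic barrier of a further step in hand: take off 1.3 kcal/mol, keep 0.9 kcal/mol as margin; at least four of five counted steps lay inside. Here: 31.9 kcal/mol less 1.3 kcal/mol leaves 30.6 kcal/mol, against 30.5 kcal/mol computed: 0.1 kcal/mol apart, inside the margin.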